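`C[C:7](C)=[C:1]=O.COC[C:9]#[CH:6]>>COC[C:9]1=[CH:6][C:1](=O)[C:7]1(C)C`

`C[C:7](C)=[C:1]=O.C[C:9]#[CH:6]>>C[C:7]1(C)[C:1](=O)[CH:6]=[C:9]1C`

Each of the two reactions drawn here, read from left to right, is a [2+2] cycloaddition of a ketene with an alkyne to a cyclobutenone.

The methoxymethyl member and the methyl member use the same ketene, and the reacting atoms carry the same labels in both. C1 is the central ketene carbon, double-bonded to oxygen and to C7, and C7 carries two methyl groups. The partner is an alkyne with a triple bond C9-C6, where C6 is the end carbon with its hydrogen and C9 is the inner carbon that carries a substituent. In both reactions two bonds form: C7-C9 joins the dimethyl carbon of the ketene to the inner alkyne carbon, and C1-C6 joins the central ketene carbon to the alkyne end. No bond breaks outright. C7-C1 drops to a single bond, and C6-C9 remains in the product as a double bond. The one group that changes is the substituent on C9: methoxymethyl in the methoxymethyl member, a methyl group in the methyl member. It sits directly on C9, an atom that gains a bond, and its own atoms take no part in the bond changes. Each product is a cyclobutenone, a four-membered ring of C1, C6, C9 and C7, with the ketone at C1, two methyl groups on C7 and the substituent on C9.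

For either member a barrier is the height above the separated molecules; the level and the medium stay the same throughout: B3LYP-D3(BJ)/def2-SVP, in the gas phase; two barriers that lie 1.0 kcal/mol or less apart count as too close to call; the geometries come from B3LYP-D3(BJ)/def2-SVP for both kinds of energy, the harmonic frequencies from the same level; the zero-point-corrected energy is the electronic energy plus the zero-point energy of the harmonic vibrations. The methoxymethyl member comes to a barrier of 17.8 kcal/mol in electronic energy, the methyl member to one of 19.8 kcal/mol; the gap is 2.0 kcal/mol, and the lower barrier is the methoxymethyl member's. In the zero-point-corrected energy the barrier is 18.1 kcal/mol for the methoxymethyl member and 20.1 kcal/mol for the methyl member, a gap of 2.0 kcal/mol with the methoxymethyl member as the lower. The barriers move by +0.3 kcal/mol for the methoxymethyl member and by +0.3 kcal/mol for the methyl member between electronic energy and the zero-point-corrected energy; the gap, the methyl member's barrier less the methoxymethyl member's, stays at +2.0 kcal/mol: unchanged to the tenth. Taking the counted pairs of the class together, 60 pairs of 53 reactions, the median size of a barrier's move is 0.4 kcal/mol, that of a gap's move 0.2 kcal/mol; 0.4 kcal/mol or less is the move of eight gaps in ten; the order that is called in electronic energy, in 50 pairs, stands in the zero-point-corrected energy in 47, is turned round in none and is too close to call in 3; this pair is among those counted. With a further pair of the class in view, the gap in the zero-point-corrected energy is estimated as the gap in electronic energy, plus or minus 0.4 kcal/mol in eight cases of ten; a single barrier is another matter: its median move, 0.4 kcal/mol, is at least twice the gap's, 0.2 kcal/mol; none of these numbers says how accurate the harmonic treatment is. This pair's gap moves by 0.0 kcal/mol, within the allowance of 0.4 kcal/mol; the methoxymethyl member has the lower barrier in electronic energy and in the zero-point-corrected energy alike: the order holds.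

How often such an estimate holds was counted on some computed cases of the class; for further cases it may hold less often.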